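`O=[C:7]([CH:1]=[N+:6]=[N-:8])[CH2:3]Cc1c(F)c(F)c(F)c(F)c1F`

C3-C1 forms, C3-C7 breaks and C1-N6 breaks in the reaction as drawn: `O=[C:7]([CH:1]=[N+:6]=[N-:8])[CH2:3]Cc1c(F)c(F)c(F)c(F)c1F>>[N:8]#[N:6].O=[C:7]=[CH:1][CH2:3]Cc1c(F)c(F)c(F)c(F)c1F`. The step drawn here, read from left to right, is a Wolff rearrangement. The reactant `[N-:8]=[N+:6]=[CH:1][C:7](=O)[CH2:3]Cc1c(F)c(F)c(F)c(F)c1F` is an alpha-diazo ketone. Its carbonyl carbon C7 carries the oxygen and has two carbon neighbours, C1 and C3. C1 bears one hydrogen and is doubly bonded to N6 of the diazo group, whose chain ends at the terminal nitrogen N8. As drawn, N6 carries the positive formal charge and N8 the negative one. C3 is a methylene carbon, joined through a second methylene carbon to a pentafluorophenyl ring, in which each of the five ring carbons beside the point of attachment bears a fluorine. No bond of that ring or of the second methylene carbon changes in this step. One reactant gives two products. C1-N6 breaks, and N6 and N8 leave as dinitrogen, `[N:8]#[N:6]`, with N6-N8 rising to a triple bond. C3-C7 breaks and C3-C1 forms, so the carbon chain passes from the carbonyl carbon to its neighbour. C7-C1 rises to a double bond. The organic product `O=[C:7]=[CH:1][CH2:3]Cc1c(F)c(F)c(F)c(F)c1F` is a ketene: C7 now bears double bonds to the oxygen and to C1, and C1 bears its hydrogen and C3. On geometries from B3LYP-D3(BJ)/def2-SVP throughout: electronic energies in the gas phase, with barriers from the reactant at its lowest located minimum. The barrier of this step: 44.7 kcal/mol at B3LYP-D3(BJ)/def2-SVP; 34.6 kcal/mol at ωB97M-V/def2-TZVP; the move, -10.1 kcal/mol. Among the 97 steps of its class computed alike the median move is -10.2 kcal/mol; between -11.1 kcal/mol and -8.2 kcal/mol lie eight of ten: this step lies inside that span. A next step of this class computed alike: its barrier at B3LYP-D3(BJ)/def2-SVP plus the class's median, give or take 2.0 kcal/mol, is what to expect at ωB97M-V/def2-TZVP: it held in eight of ten or more of these steps. For this step too the sum came within the allowance: 34.5 kcal/mol, 0.1 kcal/mol from its barrier at ωB97M-V/def2-TZVP.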